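`CN(C)C(=O)[C:4]1=[C:10](F)[C:1](=[O:2])[C:7](=[O:8])[O:3]1`

Notes to self, from the structures up. The ring has five atoms: O3, C4, C10, C1 and C7. C4 carries the dimethylamide group and C10 carries the fluorine. C1 and C7 are neighbouring carbonyl carbons, with O2 on C1 and O8 on C7, and C7 is also joined to the ring oxygen O3. The reaction as drawn: `CN(C)C(=O)[C:4]1=[C:10](F)[C:1](=[O:2])[C:7](=[O:8])[O:3]1>>CN(C)C(=O)[C:4]([C:10](F)=[C:1]=[O:2])=[O:3].[C-:7]#[O+:8]`. The step drawn here, read from left to right, is a loss of carbon monoxide from a furan-2,3-dione to an alpha-oxoketene.

Two bonds break, O3-C7 and C7-C1, and both end on C7, so C7 leaves with O8 as carbon monoxide. C1 keeps O2 and joins C10 in the ketene, and O3 stays on C4 as a ketone oxygen. C1-C10 rises to a double bond, O3-C4 rises to a double bond, and C10-C4 drops to a single bond.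

From the structures one would expect the triple bond of carbon monoxide to pay for the two lost ring bonds. The forecaster reasoned that a ketene beside a dicarbonyl would still be less stable than the closed ring. It expected the step to be uphill in electronic energy with no entropy credit. The forecaster judged that the fluorine on C10 would offer little help. It assumed that the dimethylamide group beside the new ketone would be mildly destabilizing. It pictured the C4-C10 double bond as already placed for the product's conjugation. The forecaster inferred the barrier height from the moderate heating it thought the step would need.

Time for numbers. What follows is electronic energy at ωB97M-V/def2-TZVP on geometries from B3LYP-D3(BJ)/def2-SVP in the gas phase, with each barrier counted from the reactant at its lowest located minimum, wherever nothing else is named. The calculation gives a barrier of 28.7 kcal/mol at ωB97M-V/def2-TZVP//B3LYP-D3(BJ)/def2-SVP in the gas phase, in electronic energy, above the reactant at its lowest located minimum. On the height of this saddle point, the blind forecast of 33.0 kcal/mol for the barrier in electronic energy above the reactant at its lowest located minimum at ωB97M-V/def2-TZVP//B3LYP-D3(BJ)/def2-SVP in the gas phase turned out 4.3 kcal/mol too high.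

Now the kinds of energy, one at a time. Next comes a barrier of 25.6 kcal/mol at ωB97M-V/def2-TZVP//B3LYP-D3(BJ)/def2-SVP in the gas phase, in electronic energy with zero-point energy, above the reactant at its lowest located minimum. After that stands a barrier of 26.5 kcal/mol at ωB97M-V/def2-TZVP//B3LYP-D3(BJ)/def2-SVP in the gas phase, in enthalpy, above the reactant at its lowest located minimum. The harmonic free energy brings a barrier of 24.1 kcal/mol at ωB97M-V/def2-TZVP//B3LYP-D3(BJ)/def2-SVP in the gas phase, in free energy (harmonic, 1 atm), above the reactant at its lowest located minimum. Low modes after Grimme yield a barrier of 24.6 kcal/mol at ωB97M-V/def2-TZVP//B3LYP-D3(BJ)/def2-SVP in the gas phase, in free energy (low modes after Grimme, 1 atm), above the reactant at its lowest located minimum. The standard state of a free energy for dissolved species is the fixed reference concentration to which every species is referred. The molar standard state brings a barrier of 24.6 kcal/mol at ωB97M-V/def2-TZVP//B3LYP-D3(BJ)/def2-SVP in the gas phase, in free energy (low modes after Grimme, 1 M), above the reactant at its lowest located minimum.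

Last, where the step leads. The step carries a reaction energy of 23.6 kcal/mol at B3LYP-D3(BJ)/def2-SVP in the gas phase, in electronic energy, between the minima at the two ends of the path. It also carries a reaction energy of 17.2 kcal/mol at ωB97M-V/def2-TZVP//B3LYP-D3(BJ)/def2-SVP in the gas phase, in electronic energy, between the minima at the two ends of the path. It further carries a reaction energy of 19.3 kcal/mol at ωB97M-V/def2-TZVP//B3LYP-D3(BJ)/def2-SVP in the gas phase, in electronic energy, between the separate, relaxed molecules of the two sides. The blind forecast of 9.0 kcal/mol for the reaction energy in electronic energy between the separate, relaxed molecules of the two sides at ωB97M-V/def2-TZVP//B3LYP-D3(BJ)/def2-SVP in the gas phase turned out 10.3 kcal/mol too low.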